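The ring to watch has five atoms at the saddle point, and the drawn reaction names them: `c1csc([C:5]#[N+:4][O-:2])c1.CO/[CH:7]=[CH:9]/C=O>>CO[C@@H:7]1[C:5](c2cccs2)=[N:4][O:2][C@H:9]1C=O`. They are C5, N4 and O2 from one molecule, C7 and C9 from the other. As drawn, from left to right, this step is a 1,3-dipolar cycloaddition of a nitrile oxide to an alkene.

Reading the structures: the molecule with the thiophene ring has that ring on C5, C5 triply bonded to N4, and N4 carrying O2 with its negative charge. The other molecule has the methoxy group on C7, the aldehyde group on C9, and a double bond joining C7 and C9. Two bonds form, C5-C7 and O2-C9. C7-C9 drops to a single bond, and C5-N4 goes from triple to double as drawn. The transition state is s-cis: the non-reacting carbonyl group on C9 has its oxygen on the same side of its bond to C9 as the double bond C7-C9.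

The saddle point and the minima on both sides were optimised at B3LYP-D3(BJ)/def2-SVP, and every other level here is a single point on those geometries. Open questions for my notes: how high is the barrier, what does the reaction energy come to, and how far does each number differ from level to level?

What follows is electronic energy at B3LYP-D3(BJ)/def2-SVP in the gas phase, with each barrier counted from the separated molecules, wherever nothing else is named. The calculation gives a barrier of 11.6 kcal/mol above the separated molecules, in electronic energy at B3LYP-D3(BJ)/def2-SVP in the gas phase. The step as a whole comes with a reaction energy that comes to -30.8 kcal/mol between the separate, relaxed molecules of the two sides, in electronic energy at B3LYP-D3(BJ)/def2-SVP in the gas phase.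

What happens when the functional stays and only the basis set changes? That single point has a barrier of 9.8 kcal/mol above the separated molecules, in electronic energy at B3LYP-D3(BJ)/6-31G(d)//B3LYP-D3(BJ)/def2-SVP in the gas phase. Its figure for the whole step is a reaction energy that comes to -35.1 kcal/mol between the separate, relaxed molecules of the two sides, in electronic energy at B3LYP-D3(BJ)/6-31G(d)//B3LYP-D3(BJ)/def2-SVP in the gas phase. Going from B3LYP-D3(BJ)/def2-SVP to B3LYP-D3(BJ)/6-31G(d)//B3LYP-D3(BJ)/def2-SVP, in electronic energy in the gas phase, lowers the barrier, counted from the separated molecules, by 1.8 kcal/mol.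

Now a different functional and a different basis set, on the same structures. Here I note a barrier of 15.4 kcal/mol above the separated molecules, in electronic energy at PBE0-D3(BJ)/def2-TZVP//B3LYP-D3(BJ)/def2-SVP in the gas phase. For the whole step, this single point has a reaction energy that comes to -33.8 kcal/mol between the separate, relaxed molecules of the two sides, in electronic energy at PBE0-D3(BJ)/def2-TZVP//B3LYP-D3(BJ)/def2-SVP in the gas phase. Going from B3LYP-D3(BJ)/def2-SVP to PBE0-D3(BJ)/def2-TZVP//B3LYP-D3(BJ)/def2-SVP, in electronic energy in the gas phase, raises the barrier, counted from the separated molecules, by 3.8 kcal/mol.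

Another functional again, and what is the number there? The entry is a barrier of 21.0 kcal/mol above the separated molecules, in electronic energy at M06-2X/def2-TZVP//B3LYP-D3(BJ)/def2-SVP in the gas phase. Beside it goes a reaction energy that comes to -34.9 kcal/mol between the separate, relaxed molecules of the two sides, in electronic energy at M06-2X/def2-TZVP//B3LYP-D3(BJ)/def2-SVP in the gas phase. Going from B3LYP-D3(BJ)/def2-SVP to M06-2X/def2-TZVP//B3LYP-D3(BJ)/def2-SVP, in electronic energy in the gas phase, raises the barrier, counted from the separated molecules, by 9.4 kcal/mol.

Two levels remain, sharing a functional and differing in basis set. The one that keeps the basis set of the optimisation has a barrier of 15.4 kcal/mol above the separated molecules, in electronic energy at ωB97X-D/def2-SVP//B3LYP-D3(BJ)/def2-SVP in the gas phase. It comes with a reaction energy that comes to -37.8 kcal/mol between the separate, relaxed molecules of the two sides, in electronic energy at ωB97X-D/def2-SVP//B3LYP-D3(BJ)/def2-SVP in the gas phase. Going from B3LYP-D3(BJ)/def2-SVP to ωB97X-D/def2-SVP//B3LYP-D3(BJ)/def2-SVP, in electronic energy in the gas phase, raises the barrier, counted from the separated molecules, by 3.8 kcal/mol.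

Last entry: the other basis set, with a barrier of 17.8 kcal/mol above the separated molecules, in electronic energy at ωB97X-D/6-311+G(d,p)//B3LYP-D3(BJ)/def2-SVP in the gas phase. Its value for the whole step is a reaction energy that comes to -35.3 kcal/mol between the separate, relaxed molecules of the two sides, in electronic energy at ωB97X-D/6-311+G(d,p)//B3LYP-D3(BJ)/def2-SVP in the gas phase. Going from B3LYP-D3(BJ)/def2-SVP to ωB97X-D/6-311+G(d,p)//B3LYP-D3(BJ)/def2-SVP, in electronic energy in the gas phase, raises the barrier, counted from the separated molecules, by 6.2 kcal/mol. Outside that comparison, ωB97M-V/def2-TZVP, which benchmarks usually find more accurate, gives this step a barrier of 17.0 kcal/mol on the same geometries. For steps of this kind ωB97M-V/def2-TZVP puts the reaction energy about 4 kcal/mol lower than M06-2X/def2-TZVP does, which would make it about -39 kcal/mol for this step.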